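`CCC(=O)[C:4]1=[C:5](C)[CH2:3][S:8](=O)(=O)[CH2:7]1>>CCC(=O)[C:4]([C:5](C)=[CH2:3])=[CH2:7].O=[S:8]=O`

`COC(=O)[C:4]1=[C:5](C)[CH2:3][S:8](=O)(=O)[CH2:7]1>>COC(=O)[C:4]([C:5](C)=[CH2:3])=[CH2:7].O=[S:8]=O`

The two reactions drawn here belong to one class: read from left to right, each is a cheletropic loss of sulfur dioxide from a 3-sulfolene to a diene.

The single change between the two structures is the group on C4: the propanoyl member carries a propanoyl group there, and the methoxycarbonyl member carries a methoxycarbonyl group. Each reactant is a five-membered ring of one sulfur and four carbons, and the sulfur bears two oxygens. Around the ring the atoms run S8, C3, C5, C4, C7 and back to S8, with the ring double bond between C5 and C4. C3 and C7 are methylene carbons, and C5 bears a methyl group. In both reactions two bonds break, C3-S8 and C7-S8, and no bond forms between atoms that were unbonded. As drawn, C5-C4 drops to a single bond, while C3-C5 and C4-C7 each rise to a double bond. The varied group stands on C4, an atom that keeps its three neighbours, and C4 is next to C7, a carbon that loses its bond to S8. The products are sulfur dioxide and an open-chain diene with methylene ends at C3 and C7, the methyl group on C5 and the varied group on C4.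

A barrier means, for both members, the height above the reactant at its lowest located minimum; the kind of energy and the level stay the same throughout: electronic energy, at B3LYP-D3(BJ)/def2-SVP; no structure is optimised anew in the solvent model: the geometries are the gas-phase ones; two barriers that lie 1.0 kcal/mol or less apart count as too close to call.

In the gas phase the barrier is 21.1 kcal/mol for the propanoyl member and 22.4 kcal/mol for the methoxycarbonyl member, a gap of 1.3 kcal/mol with the propanoyl member as the lower.

For the propanoyl member the barrier in a conductor-like polarizable continuum model of acetonitrile is 23.4 kcal/mol, for the methoxycarbonyl member it is 24.5 kcal/mol: the propanoyl member has the lower barrier, by 1.1 kcal/mol.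

Between the gas phase and the conductor-like model of acetonitrile the two barriers move by +2.3 kcal/mol (the propanoyl member) and +2.1 kcal/mol (the methoxycarbonyl member): the gap (the methoxycarbonyl member's barrier less the propanoyl member's) goes from +1.3 kcal/mol to +1.1 kcal/mol and so moves by 0.2 kcal/mol.

Among 397 counted pairs that 293 reactions of the class form, a barrier's move has a median size of 0.9 kcal/mol, a gap's move one of 0.7 kcal/mol, and eight of ten gaps move by no more than 1.5 kcal/mol; among the 225 pairs with a called gap in the gas phase the order is the same in the conductor-like model of acetonitrile for 173, the other way round for 1 and too close to call for 51; this pair is among those counted.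

If a further pair of this class is in question, the estimate of the gap in the conductor-like model of acetonitrile is the gap in the gas phase, to within 1.5 kcal/mol in eight cases of ten; the barriers themselves move somewhat further: 0.9 kcal/mol in the median against 0.7 kcal/mol, less than twice as far; the 1.5 kcal/mol comes from the spread of the gaps' moves and says nothing of the error of the continuum model.

With 0.2 kcal/mol, the move of this pair's gap lies within the allowance of 1.5 kcal/mol; the pair's order holds: the propanoyl member has the lower barrier in the gas phase and in the conductor-like model of acetonitrile.

How often such an estimate holds was counted on some computed cases of the class; for further cases it may hold less often.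

Outside that comparison, on the same geometries, the more reliable ωB97M-V/def2-TZVP gives gas-phase barriers of 35.0 kcal/mol for the propanoyl member and 36.1 kcal/mol for the methoxycarbonyl member.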